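`C[N:1]=[N+:4]=[N-:3].CC[C:5](C)=[CH2:8]>>CC[C@:5]1(C)[N:1](C)[N:4]=[N:3][CH2:8]1`

`CC[N:1]=[N+:4]=[N-:3].CC[C:5](C)=[CH2:8]>>CC[N:1]1[N:4]=[N:3][CH2:8][C@@:5]1(C)CC`

One class holds both reactions shown: taken from left to right as drawn, either one is a 1,3-dipolar cycloaddition of an azide to an alkene.

One change separates the two: the methyl member has a methyl group on N1, the ethyl member an ethyl group there. Left-hand side, each time: an azide and an alkene as two separate molecules. The azide is the chain N1, N4, N3, with a formal plus on N4 and a formal minus on N3. The alkene has C5 double-bonded to C8; C8 is a methylene end, and C5 bears a methyl and an ethyl group of its own. Careful with those: they belong to the alkene in both members, and the group that varies is the one on N1. Right-hand side, each time: one neutral molecule with a five-membered ring of N1, N4, N3, C8 and C5. New bonds: N1-C5 and N3-C8. No bond is gone altogether. N1-N4 drops to a single bond, and C5-C8 drops to a single bond. The varied group sits directly on N1, an atom whose bonds change, on both sides: on the left at the end of the azide chain, on the right on a ring atom.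

The structures of reactants and products were optimised once, at B3LYP-D3(BJ)/def2-SVP, and both levels use them; reaction energies are ranked with their signs, the more negative being the lower, and not ranked at 1.0 kcal/mol or less apart; a reaction energy is, for both members, the difference between the separate, relaxed molecules of the two sides, left-hand side subtracted from right-hand side; neither the kind of energy nor the medium changes: each number is an electronic reaction energy in the gas phase.

The methyl member's reaction energy at B3LYP/def2-SVP amounts to -20.7 kcal/mol, the ethyl member's to -19.6 kcal/mol; the difference comes to 1.1 kcal/mol, and the lower value belongs to the methyl member.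

At B3LYP-D3(BJ)/def2-SVP the methyl member shows a reaction energy of -28.3 kcal/mol, the ethyl member one of -27.8 kcal/mol; the two differ by 0.5 kcal/mol: too close to call.

On paper, the ethyl member's reaction forwards and the methyl member's backwards add up to an exchange, whose energy is the ethyl member's reaction energy less the methyl member's.

From B3LYP/def2-SVP to B3LYP-D3(BJ)/def2-SVP, -7.6 kcal/mol is the shift of the methyl member's reaction energy and -8.2 kcal/mol that of the ethyl member's; the difference was +1.1 kcal/mol and becomes +0.5 kcal/mol: a change of 0.6 kcal/mol.

For this class the count runs over 490 pairs, which draw on 505 reactions: the median shift of a reaction energy is 7.2 kcal/mol in size, the median change of a difference 0.7 kcal/mol; eight in ten differences change by 1.2 kcal/mol or less; for the 353 pairs that can be ranked at B3LYP/def2-SVP, the ranking at B3LYP-D3(BJ)/def2-SVP is the same in 310, reversed in none and too close to call in 43; this pair is part of that count.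

On a further pair from this class, the difference at B3LYP/def2-SVP is kept as the estimate at B3LYP-D3(BJ)/def2-SVP, with 1.2 kcal/mol either way covering eight cases out of ten; of the 353 ranked pairs the ranking survives in 310; the 0.7 kcal/mol of a difference compares with 7.2 kcal/mol for a reaction energy on its own: at least double; the counts compare one setting with the other and give no verdict on either level.

This pair's own difference changes by 0.6 kcal/mol between the two settings, within the rule's 1.2 kcal/mol; the methyl member lies lower at B3LYP/def2-SVP, while at B3LYP-D3(BJ)/def2-SVP no lower member can be named.

How often such an estimate holds was counted on some computed cases of the class; for further cases it may hold less often.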